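How high is the climb when the azide in `Cc1cc(CC(C)C)c[c:3]([N:5]=[N+:2]=[N-:6])[n:7]1>>Cc1cc(CC(C)C)c[c:3]2[n:5][n:2][n:6][n:7]12` closes onto the ring, and what does the top of that climb look like?

The forecaster reasoned that the ring nitrogen N7 would use its lone pair to attack the azide end N6 as the azide chain bends. It reasoned that the cumulated double bonds of the azide would simply redistribute into the new ring.

The step drawn here, read from left to right, is an azide-tetrazole ring closure.

Before we follow that reasoning further, look with me at what the drawing holds. The starting ring has six members, and one of them is the nitrogen N7. C3 stands next to N7 and carries the azide chain, which runs from N5 through N2 to N6. The methyl group stands on the other carbon next to N7. The isobutyl group stands on the ring carbon opposite N7. Joining N6 to N7 closes a five-membered ring of C3, N5, N2, N6 and N7, and N7-N6 is the new bond as drawn.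

Now back to the forecast, one thought at a time. The forecaster argued that N7 would need a reasonably available lone pair. It reasoned that the methyl and isobutyl groups would release a little electron density toward N7 and C3, which should make the closure slightly easier. The forecaster assumed that the azide would have to swing N6 toward N7 before closing, and that this cost would count inside the barrier. The forecaster concluded with a single figure for the barrier, shaved a little by the alkyl groups.

The forecaster pictured a new bond that would still be long at the saddle point, with the azide only starting to bend. It guessed a value for N7-N6 by setting it against the length it expected in the closed ring. It argued that bond formation would stand between the open chain and the closed ring, and that the electronic reorganization would trail behind. The forecaster concluded that the transition state would be central.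

Now let us walk along the path as the calculation has it. The optimised saddle point has a single imaginary frequency of 262i cm-1, and the path runs in one stage. Before we talk about any height, you need one convention: unless the sentence names something else, read every energy as electronic energy at ωB97M-V/def2-TZVP on geometries from B3LYP-D3(BJ)/def2-SVP in the gas phase and every barrier as measured from the minimum at the reactant end of the path.

What does the surrounding medium do to the climb? Take acetonitrile. At B3LYP-D3(BJ)/def2-SVP, in electronic energy, a conductor-like polarizable continuum model of acetonitrile in place of the gas phase lowers the barrier, counted from the minimum at the reactant end of the path, by 1.5 kcal/mol. At B3LYP-D3(BJ)/def2-SVP, in electronic energy, the SMD (solvation model based on density) continuum model of acetonitrile in place of the gas phase lowers the barrier, counted from the minimum at the reactant end of the path, by 2.2 kcal/mol. Now toluene. At B3LYP-D3(BJ)/def2-SVP, in electronic energy, a conductor-like polarizable continuum model of toluene in place of the gas phase moves the barrier, counted from the minimum at the reactant end of the path, by 0.8 kcal/mol: the two values count as about the same. At B3LYP-D3(BJ)/def2-SVP, in electronic energy, the SMD (solvation model based on density) continuum model of toluene in place of the gas phase lowers the barrier, counted from the minimum at the reactant end of the path, by 1.4 kcal/mol.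

Now the height itself, which was your opening question. Level after level on the same structures (the saddle point and the minima on both sides, from B3LYP-D3(BJ)/def2-SVP), the barrier in electronic energy above the minimum at the reactant end of the path in the gas phase reads 19.4 kcal/mol at B3LYP-D3(BJ)/def2-SVP, 19.5 kcal/mol at B3LYP-D3(BJ)/def2-TZVP, 20.2 kcal/mol at M06-2X/6-31G(d), 20.9 kcal/mol at ωB97X-D/def2-TZVP and 19.3 kcal/mol at ωB97M-V/def2-TZVP. The blind forecast of 21.0 kcal/mol for the barrier in electronic energy above the minimum at the reactant end of the path at ωB97M-V/def2-TZVP//B3LYP-D3(BJ)/def2-SVP in the gas phase proved 1.7 kcal/mol too high, which counts as a hit. The step as a whole comes to a reaction energy of -6.2 kcal/mol at ωB97M-V/def2-TZVP//B3LYP-D3(BJ)/def2-SVP in the gas phase, in electronic energy, between the minima at the two ends of the path.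

Next, the new bond. The closed ring has N7-N6 at 1.36 Å at the product end of the path, and the saddle point has N7-N6 at 2.01 Å at the transition state. The forecast of 1.95 Å for N7-N6 proved 0.06 Å too short, which counts as a hit.

That leaves your second question: how far have the bonds come at the top of the climb? For this part of the answer, by bond order is meant the Wiberg bond order in the IAO basis, by charge the IAO charge, at B3LYP-D3(BJ)/def2-SVP. Start with the two atoms that the new bond joins. The open azide has N7 with a charge of -0.34 e at the reactant end of the path, beside N6 with a charge of -0.14 e. The saddle point has N7 with a charge of -0.21 e at the transition state, beside N6 with a charge of -0.08 e. On that same structure the calculation shows N7-N6 with a bond order of 0.43, C3-N5 with a bond order of 1.16 and N2-N6 with a bond order of 2.10. N7-N6 has made 35% of its change in bond order. The blind forecast that the transition state would be central does not hold: the saddle point is early.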